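Look at what sits on the reacting atoms in this reaction, and read it from the drawing with me: `CO[C-:9]([CH:6]=[CH2:2])[N+:7](C)=[CH2:3]>>CO[C:9]1=[CH:6][CH2:2][CH2:3][N:7]1C`. As drawn, from left to right, this step is a 1,5-electrocyclisation of a C-vinyl azomethine ylide. What do you see at C9? It carries the formal negative charge, and three groups stand on it: a methoxy group, the vinyl group made of C6 and C2, and N7. What stands on N7? It has the formal positive charge, a methyl group, its bond to C9 and a double bond to C3, and C3 is a bare methylene end. And the other end of the vinyl group? C2 is a methylene end as well, joined by a double bond to C6, and C6 carries one hydrogen. So you have a chain of five atoms, C2, C6, C9, N7 and C3, with a methylene end at each terminus. The methoxy and methyl groups stand off that chain, at C9 and N7.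

Which bonds must change? The two methylene ends meet: C3-C2 forms, and it is the one bond that forms. N7-C3 drops to a single bond. C6-C2 drops to a single bond. C9-C6 rises to a double bond. No bond breaks. What is new in the product, `CO[C:9]1=[CH:6][CH2:2][CH2:3][N:7]1C`? It has a five-membered ring, closed by C3-C2, and it has no formal charges. The ring double bond joins C9, which still bears the methoxy group, to C6, and N7 is a neutral ring nitrogen with its methyl group.

The geometries come from B3LYP-D3(BJ)/def2-SVP; the barriers, electronic energies in the gas phase, count from the reactant at its lowest located minimum. This step's barrier reads 10.0 kcal/mol at B3LYP/def2-SVP and 10.0 kcal/mol at B3LYP-D3(BJ)/def2-SVP, a move by 0.0 kcal/mol. Over 49 steps of the class, computed alike, that change has a median of -0.5 kcal/mol; its middle eight tenths run from -1.0 kcal/mol to +0.1 kcal/mol: this step lies inside that span. A small median move, -0.5 kcal/mol: what counts on a next step of this class computed alike is the allowance, 0.6 kcal/mol around the barrier at B3LYP/def2-SVP with the median added: it held in eight of ten or more of these steps. For this step too the sum came within the allowance: 9.5 kcal/mol, 0.5 kcal/mol from its barrier at B3LYP-D3(BJ)/def2-SVP; with nothing added the two barriers lie 0.0 kcal/mol apart; this step is itself among the 49 steps counted.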